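What exactly is drawn? The step is written as `CC(C)/[CH:2]=[S+:4]/[O-:3].CC[C:7]#[CH:8]>>CC[C:7]1=[CH:8][C@@H:2](C(C)C)[S:4][O:3]1`. On the left, C2 carries one hydrogen and an isopropyl group and is double-bonded to S4. S4 bears a formal positive charge and O3 a formal negative one. In the other partner, C8 is the terminal carbon with its hydrogen, and C7 carries an ethyl group. On the right, C2-C8 and O3-C7 are new bonds, and a ring of five atoms closes with S4 and O3 adjacent in it. C2-S4 drops to a single bond, and C7 and C8 stand double-bonded in the ring. The step drawn here, read from left to right, is a 1,3-dipolar cycloaddition of a sulfine (a thiocarbonyl oxide) to an alkyne.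

How hard is this to do, and how much energy comes back? The forecaster reasoned that the alkyne carried no activating group. It reasoned that sulfines would be sluggish dipoles with a heavier sulfur centre and an oxygen end poorly suited to an unactivated alkyne. It also thought the alkyne would pay a distortion cost to bend toward a cis-alkene geometry. These costs should push the barrier up. The forecaster argued that two new bonds would replace pi bonds of both partners. It expected a real release of energy, but the weak sulfur-oxygen single bond of the ring should limit it.

What convention makes any figure meaningful? Unless something else is named, an energy here is an electronic energy at ωB97M-V/def2-TZVP on geometries from B3LYP-D3(BJ)/def2-SVP in the gas phase, and a barrier is counted from the separated molecules. The calculation finds a barrier in electronic energy above the separated molecules at ωB97M-V/def2-TZVP//B3LYP-D3(BJ)/def2-SVP in the gas phase that comes to 20.4 kcal/mol. On the height of this saddle point, the blind forecast of 27.0 kcal/mol for the barrier in electronic energy above the separated molecules at ωB97M-V/def2-TZVP//B3LYP-D3(BJ)/def2-SVP in the gas phase was 6.6 kcal/mol too high.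

Counted from what, though? The same saddle point also stands at a barrier in electronic energy above the complex of the two partners at ωB97M-V/def2-TZVP//B3LYP-D3(BJ)/def2-SVP in the gas phase that comes to 24.1 kcal/mol.

Does the figure depend on the method? On the geometries optimised at B3LYP-D3(BJ)/def2-SVP, the saddle point's and those of the minima on both sides, the barrier in electronic energy above the separated molecules in the gas phase comes to 10.2 kcal/mol at B3LYP-D3(BJ)/def2-SVP, 17.9 kcal/mol at B3LYP-D3(BJ)/def2-TZVP, 15.4 kcal/mol at M06-2X/6-311+G(d,p), 22.8 kcal/mol at ωB97X-D/def2-TZVP and 20.4 kcal/mol at ωB97M-V/def2-TZVP. Within one functional, set against B3LYP-D3(BJ)/def2-SVP, B3LYP-D3(BJ)/def2-TZVP//B3LYP-D3(BJ)/def2-SVP raises the barrier, counted from the separated molecules, by 7.8 kcal/mol, both in electronic energy in the gas phase. With a change of functional as well, set against B3LYP-D3(BJ)/def2-SVP, M06-2X/6-311+G(d,p)//B3LYP-D3(BJ)/def2-SVP raises the barrier, counted from the separated molecules, by 5.2 kcal/mol, both in electronic energy in the gas phase, and set against B3LYP-D3(BJ)/def2-SVP, ωB97X-D/def2-TZVP//B3LYP-D3(BJ)/def2-SVP raises the barrier, counted from the separated molecules, by 12.6 kcal/mol, both in electronic energy in the gas phase.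

What does a continuum around the molecules do to the climb? Going from the gas phase to a conductor-like polarizable continuum model of acetonitrile at B3LYP-D3(BJ)/def2-SVP, in electronic energy, raises the barrier, counted from the separated molecules, by 2.8 kcal/mol, and going from the gas phase to the SMD (solvation model based on density) continuum model of acetonitrile at B3LYP-D3(BJ)/def2-SVP, in electronic energy, raises the barrier, counted from the separated molecules, by 2.6 kcal/mol. The other solvent comes next: going from the gas phase to a conductor-like polarizable continuum model of toluene at B3LYP-D3(BJ)/def2-SVP, in electronic energy, raises the barrier, counted from the separated molecules, by 1.6 kcal/mol, and going from the gas phase to the SMD (solvation model based on density) continuum model of toluene at B3LYP-D3(BJ)/def2-SVP, in electronic energy, raises the barrier, counted from the separated molecules, by 1.6 kcal/mol.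

Where does the step lead? The path ends with a reaction energy in electronic energy between the minima at the two ends of the path at ωB97M-V/def2-TZVP//B3LYP-D3(BJ)/def2-SVP in the gas phase that comes to -51.1 kcal/mol. It also carries a reaction energy in electronic energy between the minima at the two ends of the path at B3LYP-D3(BJ)/def2-SVP in the gas phase that comes to -61.0 kcal/mol. The two sides show a reaction energy in electronic energy between the separate, relaxed molecules of the two sides at ωB97M-V/def2-TZVP//B3LYP-D3(BJ)/def2-SVP in the gas phase that comes to -54.7 kcal/mol. The blind forecast of -32.0 kcal/mol for the reaction energy in electronic energy between the separate, relaxed molecules of the two sides at ωB97M-V/def2-TZVP//B3LYP-D3(BJ)/def2-SVP in the gas phase was 22.7 kcal/mol too high.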